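Start at the reactant end: two separate molecules, every bond still as drawn on the left. One is the azide `Clc1ccccc1[N:9]=[N+:4]=[N-:6]`. N9 carries the aryl ring, whose chlorine sits on the neighbouring ring carbon; N4 is the middle nitrogen with the formal plus charge, and N6 is the terminal nitrogen with the formal minus charge. The other is the alkene `CN(C)[CH:2]=[CH2:1]`. C2 carries the dimethylamino group and one hydrogen, and C1 is the methylene end.

The whole step as drawn: `Clc1ccccc1[N:9]=[N+:4]=[N-:6].CN(C)[CH:2]=[CH2:1]>>CN(C)[C@@H:2]1[N:9](c2ccccc2Cl)[N:4]=[N:6][CH2:1]1`.

As drawn, from left to right, this step is a 1,3-dipolar cycloaddition of an azide to an alkene.

Reading the two sides against each other: N9-C2 forms and N6-C1 forms, so a ring closes. That ring in the drawn product has five atoms: C2, N9, N4, N6 and C1. C2-C1 drops to a single bond, and N9-N4 drops to a single bond. The aryl ring stays on N9 and the dimethylamino group stays on C2, so these two substituted atoms are neighbours in the new ring. The drawn product carries no formal charges. What the drawing leaves open is the path itself.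

Conventions for these notes: unless something else is named, an energy here is an electronic energy at B3LYP-D3(BJ)/def2-SVP in the gas phase and a barrier is counted from the complex of the two partners. Bond orders are Wiberg bond orders in the IAO basis.

Atoms to keep an eye on from here: N6 and C1 at one new bond, N9 and C2 at the other.

Where does the transition state lie? The transition state is reached at 35% of the stretch of the path in which the bonds change. Check N6-C1 and N9-C2 at that spot. Once 35% of the stretch of the path in which the bonds change lies behind, the electronic energy at B3LYP-D3(BJ)/def2-SVP in the gas phase has come to 13.7 kcal/mol above the complex of the two partners; N9-C2 measures 2.44 Å (bond order 0.16), N6-C1 measures 1.98 Å (0.47).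

How high is that barrier? The calculation finds a 13.7 kcal/mol barrier in electronic energy above the complex of the two partners at B3LYP-D3(BJ)/def2-SVP in the gas phase. Right beside it stands an 18.0 kcal/mol barrier in electronic energy above the complex of the two partners at ωB97M-V/def2-TZVP//B3LYP-D3(BJ)/def2-SVP in the gas phase.

How far have the two forming bonds come by this point? The two forming bonds have made 32% of their change in bond order at the transition state, on average: by that measure (under 40% early, over 60% late) it is early; where it lies on the way, in per cent of the stretch, is another measure. And which of N6-C1 and N9-C2 has come further? N6-C1 is further along than N9-C2 at the transition state.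

Do the two bonds change together or one after the other? Along the path N9-C2 lags behind N6-C1. Where does each bond reach half of its change? N6-C1 reaches half of its change at 36% of the stretch of the path in which the bonds change, and N9-C2 reaches half of its change at 70% of that stretch. The path has a single stage.

Now N9-C2 and N6-C1 once again. Once 99% of the stretch of the path in which the bonds change lies behind, the electronic energy at B3LYP-D3(BJ)/def2-SVP in the gas phase has come to 8.5 kcal/mol below the complex of the two partners; N9-C2 measures 1.62 Å (bond order 0.80), N6-C1 measures 1.48 Å (0.99).

At 99% of that stretch the path is not yet at its end: the energy there lies 7.0 kcal/mol above the minimum at the product end of the path. The step has a reaction energy that comes to -15.5 kcal/mol in electronic energy between the minima at the two ends of the path at B3LYP-D3(BJ)/def2-SVP in the gas phase.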